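Both paths start from the same two molecules, `[CH2:4]=[N+:5]=[N-:1]` and `CCC[C:6]#[C:7]C`. The chain of three heavy atoms runs C4, N5, N1, with a positive formal charge on N5 and a negative one on N1. The other molecule carries a triple bond between C6 and C7, with a propyl chain on C6 and a methyl group on C7. Each end of the chain, C4 and N1, takes a new bond to a carbon of that triple bond, and a five-membered ring closes. In the drawn products of both paths, C4-N5 drops to a single bond and the triple bond between C6 and C7 ends up as a ring double bond.

What separates the paths is which end of the chain goes to which carbon. Path 1 is drawn as `[CH2:4]=[N+:5]=[N-:1].CCC[C:6]#[C:7]C>>CCC[C:6]1=[C:7](C)[CH2:4][N:5]=[N:1]1`: C4-C7 forms and N1-C6 forms, and the carbon with the propyl chain ends up bonded to N1. Path 2 is drawn as `[CH2:4]=[N+:5]=[N-:1].CCC[C:6]#[C:7]C>>CCC[C:6]1=[C:7](C)[N:1]=[N:5][CH2:4]1`: C4-C6 forms and N1-C7 forms, and the carbon with the methyl group is the one bonded to N1. The two rings, `CCCC1=C(C)CN=N1` and `CCCC1=C(C)N=NC1`, are isomers. Two questions stand open. How high is the barrier on each path? And in what do the two transition states differ?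

Each path runs through a transition state in which the reacting atoms form a ring of five atoms: C4, N5, N1, C6 and C7. How far along the path does that point lie? By bond order is meant the Wiberg bond order in the IAO basis, by charge the IAO charge, at B3LYP-D3(BJ)/def2-SVP. On this question, the transition state is early in both paths.

Now the heights. Here the level is ωB97M-V/def2-TZVP//B3LYP-D3(BJ)/def2-SVP in the gas phase, energies are told in electronic energy and a barrier is measured from the separated molecules, save where something else is named. For the two paths, the calculation finds that the barrier in electronic energy above the separated molecules at ωB97M-V/def2-TZVP//B3LYP-D3(BJ)/def2-SVP in the gas phase on path 2, 19.5 kcal/mol, and that on path 1, 19.7 kcal/mol, are about the same.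

What does that make of the fork? Put as a gap, the barrier in electronic energy above the separated molecules at ωB97M-V/def2-TZVP//B3LYP-D3(BJ)/def2-SVP in the gas phase of path 1 and that of path 2 lie 0.2 kcal/mol apart, which counts as about the same. As the verdict on the pair, path 2 and path 1 lie too close to name a winner.

How do the two transition states compare in progress and in the charges on the chain ends, C4 and N1? The two paths are about the same in the mean share of their change in bond order that the two forming bonds have made, the charge on C4, the charge on N1 and the synchronicity, all at the transition state.

The two carbons of the triple bond remain. In path 1, C7 meets C4 and C6 meets N1; in path 2 the two carbons change partners. What charge does each carry at the saddle point? Path 1 has a charge of -0.08 e on C7 at the transition state of path 1 and a charge of -0.09 e on C6. Path 2 has a charge of -0.08 e on C6 at the transition state of path 2 and a charge of -0.08 e on C7.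

What of the two rings at the end of the paths? Set side by side, the reaction energy in electronic energy between the separate, relaxed molecules of the two sides at ωB97M-V/def2-TZVP//B3LYP-D3(BJ)/def2-SVP in the gas phase on path 2, -56.0 kcal/mol, and that on path 1, -56.3 kcal/mol, are about the same.

And the barriers at the level that gave the geometries? The barrier in electronic energy above the separated molecules at B3LYP-D3(BJ)/def2-SVP in the gas phase on path 2, 16.2 kcal/mol, and that on path 1, 16.4 kcal/mol, are about the same.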